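`N#CC/[CH:9]=[S+:7]/[O-:3].CC[C:6]#[C:5]C(=O)OC`

Ring to keep in mind: at the saddle point the reacting atoms C9, S7, O3, C5 and C6 form a ring of five, in `N#CC/[CH:9]=[S+:7]/[O-:3].CC[C:6]#[C:5]C(=O)OC>>CC[C:6]1=[C:5](C(=O)OC)[O:3][S:7][C@@H:9]1CC#N`.

The step drawn here, read from left to right, is a 1,3-dipolar cycloaddition of a sulfine (a thiocarbonyl oxide) to an alkyne.

Start with the sulfine, `N#CC/[CH:9]=[S+:7]/[O-:3]`. C9 carries one hydrogen and a cyanomethyl arm, a methylene with the cyano group on it, and C9 is doubly bonded to S7. S7 is drawn with a formal plus charge. O3 is singly bonded to S7 and drawn with a formal minus charge. Those three atoms are all that the sulfine brings to the ring; the cyano group stands two carbons away from C9.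

The partner is the alkyne `CC[C:6]#[C:5]C(=O)OC`. Its triple bond joins C6 and C5. C6 carries an ethyl group. C5 carries the methyl ester group, attached through the carbonyl carbon. Neither alkyne carbon has a hydrogen on it.

Now the changes. Two bonds form, C9-C6 and O3-C5. As drawn, the pairing puts the sulfine carbon on the ethyl-bearing alkyne carbon and the sulfine oxygen on the ester-bearing alkyne carbon. C9-S7 drops to a single bond, and C6-C5 drops to a double bond. The ethyl, ester and cyano groups keep their own bonds as drawn.

The product, `CC[C:6]1=[C:5](C(=O)OC)[O:3][S:7][C@@H:9]1CC#N`, is a neutral five-membered ring with one ring double bond, between C5 and C6. C5 now bears O3 and the ester group; C6 bears the ethyl group and C9. S7 stands between O3 and C9 on two single bonds, with no formal charge on it or on O3. C9 is a stereocentre, drawn with a defined configuration, holding hydrogen, the cyanomethyl arm, S7 and C6.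

B3LYP-D3(BJ)/def2-SVP for energies, geometries and harmonic frequencies alike, ideal gases at 298.15 K and 1 atm each; in this class two molecules meet at the saddle point, and barriers count from the separated molecules.

The Gibbs free energy of activation is the electronic barrier plus the changes in zero-point energy and thermal enthalpy, plus the entropy term, which is minus the temperature times the change in entropy.

The barrier goes from 10.5 kcal/mol in electronic energy to 24.9 kcal/mol in free energy: by +14.4 kcal/mol.

By itself the entropy term is +13.9 kcal/mol: two molecules that moved freely are one unit at the saddle point, and that motion is now vibration.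

615 reactions counted for the class: a median correction of +13.8 kcal/mol, four in five between +12.6 kcal/mol and +15.3 kcal/mol; here it lies inside that range.

What to try on a further reaction of the class: add 13.8 kcal/mol, allow a margin of 1.5 kcal/mol; at least four cases in five stayed inside that.

Here: 24.3 kcal/mol by the sum, 24.9 kcal/mol by the calculation: 0.6 kcal/mol apart, inside the margin.

How often such an estimate holds was counted on some computed cases of the class; for further cases it may hold less often.

The def2-SVP basis is too small for the bonds of oxidised sulfur. On the same geometries the more reliable ωB97M-V/def2-TZVP gives this step an electronic barrier of 20.8 kcal/mol.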